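Start with what the drawing shows. The diene `Cl[c:7]1[cH:5][cH:1][cH:4]o1` is a five-membered ring with one oxygen, and its chlorine sits on C7, one of the two carbons next to that oxygen; C4 is the other and carries only hydrogen. The partner `[CH2:2]=[C:8](Cl)C=O` has its double bond between C8 and C2. C8 bears both a chlorine and the aldehyde group, while C2 is a plain methylene end. In the product `O=C[C@@:8]1(Cl)[CH2:2][C@@H:4]2[CH:1]=[CH:5][C@@:7]1(Cl)O2` C7-C8 forms and C4-C2 forms, the oxygen becomes a bridge, and the two chlorine-bearing carbons end up as neighbours. C5-C1 rises to a double bond. C8-C2, C7-C5 and C1-C4 drop to single bonds. The reacting atoms make a ring of six at the transition state, which is exo, with the aldehyde carbonyl s-cis to the reacting C8-C2 double bond.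

Now the estimate made from the structures alone. The forecaster reasoned that the aldehyde on C8 pulls electrons from the double bond and should help the addition. It thought that the chlorine on C8 would add some inductive pull. The forecaster argued that the chlorine on C7 would direct only weakly, so this pairing of the two chlorinated carbons should get no special electronic help. It reasoned that the ring diene would give up its cyclic stabilisation on reacting, which should push the barrier up against an open-chain diene and should leave the product with less energy released than in an ordinary cycloaddition.

Convention for my own later reading: energies are given in electronic energy at ωB97M-V/def2-TZVP//B3LYP-D3(BJ)/def2-SVP in the gas phase, unless something else is named, and a barrier is counted from the separated molecules. With that fixed, the saddle point has a barrier in electronic energy above the separated molecules at ωB97M-V/def2-TZVP//B3LYP-D3(BJ)/def2-SVP in the gas phase that comes to 17.7 kcal/mol. The blind forecast of 21.0 kcal/mol for the barrier in electronic energy above the separated molecules at ωB97M-V/def2-TZVP//B3LYP-D3(BJ)/def2-SVP in the gas phase was 3.3 kcal/mol too high. For the product side the calculation finds a reaction energy of -16.0 kcal/mol in electronic energy between the separate, relaxed molecules of the two sides at ωB97M-V/def2-TZVP//B3LYP-D3(BJ)/def2-SVP in the gas phase. On the energy of reaction: the blind forecast of -9.0 kcal/mol for the reaction energy in electronic energy between the separate, relaxed molecules of the two sides at ωB97M-V/def2-TZVP//B3LYP-D3(BJ)/def2-SVP in the gas phase was 7.0 kcal/mol too high.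

Next question: from where is the climb counted? The two partners form a complex on the way in, and taking that as the starting point there is a barrier in electronic energy above the complex of the two partners at ωB97M-V/def2-TZVP//B3LYP-D3(BJ)/def2-SVP in the gas phase that comes to 22.2 kcal/mol. At the level of the geometry itself, counted from the complex of the two partners the barrier in electronic energy at B3LYP-D3(BJ)/def2-SVP in the gas phase is 6.7 kcal/mol higher than counted from the separated molecules. The depth of the complex is no sharp number here: in a double-zeta basis close partners borrow each other's basis functions, and that lowers both the complex and the transition state by a few kcal/mol against the separated molecules.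

Same geometries, other levels: the barrier in electronic energy above the separated molecules in the gas phase, always with the saddle point and the minima on both sides as optimised at B3LYP-D3(BJ)/def2-SVP, comes to 10.9 kcal/mol at B3LYP-D3(BJ)/def2-SVP, 20.3 kcal/mol at B3LYP/6-31G(d), 14.7 kcal/mol at M06-2X/6-31G(d), 16.3 kcal/mol at ωB97X-D/6-311+G(d,p) and 17.7 kcal/mol at ωB97M-V/def2-TZVP. Against the geometry's own level, going from B3LYP-D3(BJ)/def2-SVP to B3LYP/6-31G(d)//B3LYP-D3(BJ)/def2-SVP, in electronic energy in the gas phase, raises the barrier, counted from the separated molecules, by 9.4 kcal/mol. Then going from B3LYP-D3(BJ)/def2-SVP to M06-2X/6-31G(d)//B3LYP-D3(BJ)/def2-SVP, in electronic energy in the gas phase, raises the barrier, counted from the separated molecules, by 3.8 kcal/mol, and going from B3LYP-D3(BJ)/def2-SVP to ωB97X-D/6-311+G(d,p)//B3LYP-D3(BJ)/def2-SVP, in electronic energy in the gas phase, raises the barrier, counted from the separated molecules, by 5.4 kcal/mol.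

Solvent models come at the end of these notes. For toluene, going from the gas phase to a conductor-like polarizable continuum model of toluene at B3LYP-D3(BJ)/def2-SVP, in electronic energy, lowers the barrier, counted from the separated molecules, by 1.4 kcal/mol, and going from the gas phase to the SMD (solvation model based on density) continuum model of toluene at B3LYP-D3(BJ)/def2-SVP, in electronic energy, lowers the barrier, counted from the separated molecules, by 1.6 kcal/mol. For acetonitrile, going from the gas phase to a conductor-like polarizable continuum model of acetonitrile at B3LYP-D3(BJ)/def2-SVP, in electronic energy, lowers the barrier, counted from the separated molecules, by 2.9 kcal/mol, and going from the gas phase to the SMD (solvation model based on density) continuum model of acetonitrile at B3LYP-D3(BJ)/def2-SVP, in electronic energy, lowers the barrier, counted from the separated molecules, by 3.4 kcal/mol.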